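A: Start from the drawing, `O/[CH:1]=[C:2](\O)[CH:4]=[CH2:7]`. C1 carries a hydroxyl group and H1. C2, its double-bond partner, carries the second hydroxyl group and the vinyl group through C4. C7 is the terminal carbon of that vinyl group, and H7 is one of its hydrogens.

B: And the products?

A: Three fragments: `OC#CO`, `C#C` and `[H][H]`. The whole step is `O/[CH:1]=[C:2](\O)[CH:4]=[CH2:7]>>O[C:1]#[C:2]O.[CH:7]#[CH:4].[H][H]`.

B: Then go through the bonds one at a time.

A: C2-C4 breaks, and that separates the vinyl part from the part bearing the two hydroxyl groups. C1-H1 breaks. C7-H7 breaks. H1-H7 forms, which gives the dihydrogen. In the drawings C2-C1 goes from a double to a triple bond. C4-C7 does the same.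

B: All of that happens in the same step. Which atoms take part at the saddle point?

A: C1, C2, C4, C7, H7 and H1. At the saddle point these reacting atoms form a ring of six atoms.

B: Both hydroxyl groups sit on ring carbons, then, and neither oxygen is among the reacting atoms.

A: Yes; the oxygen atoms keep their bonds on both sides of the arrow.

B: Where do the geometries come from?

A: The saddle point and the minima on both sides were optimised at B3LYP-D3(BJ)/def2-SVP in the gas phase. Every other level is a single point on those geometries.

B: Before any number, state the convention.

A: Here it is: barriers are counted from the minimum at the reactant end of the path; unless something else is named they are given in electronic energy, in the gas phase, at B3LYP-D3(BJ)/def2-SVP.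

B: My questions, then. How high is the barrier of this fragmentation? What does the dispersion term do to it? How does the number move on going to each of the other two levels?

A: The dispersion term is the place to begin: at B3LYP-D3(BJ)/def2-SVP, in electronic energy, the D3(BJ) dispersion term moves the barrier, counted from the minimum at the reactant end of the path, by 0.5 kcal/mol, which counts as about the same.

B: Next, the first of the two levels with the other basis set.

A: The calculation gives this shift: in electronic energy in the gas phase, the change from B3LYP-D3(BJ)/def2-SVP to M06-2X/def2-TZVP//B3LYP-D3(BJ)/def2-SVP raises the barrier, counted from the minimum at the reactant end of the path, by 1.4 kcal/mol.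

B: And the remaining level?

A: There, in electronic energy in the gas phase, the change from B3LYP-D3(BJ)/def2-SVP to ωB97M-V/def2-TZVP//B3LYP-D3(BJ)/def2-SVP raises the barrier, counted from the minimum at the reactant end of the path, by 4.2 kcal/mol.

B: Now the reaction energy at the geometry's own level, and then the barriers.

A: Between the end points the calculation gives a reaction energy of 108.5 kcal/mol in electronic energy between the minima at the two ends of the path at B3LYP-D3(BJ)/def2-SVP in the gas phase.

B: And the barriers themselves, in the same order of levels?

A: According to the calculation, the barrier in electronic energy above the minimum at the reactant end of the path in the gas phase, always with the saddle point and the minima on both sides as optimised at B3LYP-D3(BJ)/def2-SVP, comes to 143.8 kcal/mol at B3LYP-D3(BJ)/def2-SVP, 144.3 kcal/mol at B3LYP/def2-SVP, 145.2 kcal/mol at M06-2X/def2-TZVP and 148.0 kcal/mol at ωB97M-V/def2-TZVP.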